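Which bonds have to be made and broken, atom by atom, in `N#C[c:3]1[cH:6][cH:9]o[cH:1]1.C=C[CH:8]=[O:5]>>C=C[C@H:8]1[C@H:1]2O[C@H:9]([CH:6]=[C:3]2C#N)[O:5]1`?

The step drawn here, read from left to right, is a hetero-Diels-Alder reaction of a diene with a heterodienophile.

What are the two partners? The diene is `N#C[c:3]1[cH:6][cH:9]o[cH:1]1`, a furan ring with a cyano group on C3. The ring oxygen joins C1 to C9, each of which carries a hydrogen, and C6 stands between C3 and C9. The heterodienophile is `C=C[CH:8]=[O:5]`: its carbonyl group is C8-O5, and C8 also carries a hydrogen and a vinyl group.

What happens at the reacting atoms? C1-C8 forms, joining a ring carbon of the diene to the carbonyl carbon. C9-O5 forms, joining the other ring carbon beside the furan oxygen to the carbonyl oxygen. No bond is drawn as breaking outright: C1-C3 drops to a single bond, C6-C9 drops to a single bond, C8-O5 drops to a single bond, and C3-C6 rises to a double bond.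

What is new in the product? The product `C=C[C@@H:8]1[O:5][C@H:9]2[CH:6]=[C:3](C#N)[C@@H:1]1O2` holds a six-membered ring of C1, C3, C6, C9, O5 and C8, with the former furan oxygen bridging C1 and C9. C1, C9 and C8 are now saturated carbons, each with one hydrogen, and the cyano group stands on C3 of the new C3-C6 double bond.

Both barriers count from the separated molecules, at B3LYP-D3(BJ)/def2-SVP, with geometries and harmonic frequencies of that level, as ideal gases at 298.15 K and 1 atm each; in this class two molecules meet at the saddle point. Zero-point energy, thermal enthalpy and entropy all change on the way up; the first two changes, and minus the temperature times the third, make the electronic barrier a free energy of activation. The electronic barrier of this step, 27.1 kcal/mol, becomes 41.4 kcal/mol in free energy: the correction amounts to +14.3 kcal/mol. +13.7 kcal/mol is the entropy term by itself: where two molecules moved and turned freely, one unit does so at the saddle point, and the rest has become vibration.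

Counted over 630 of the class's steps, the correction has a median of +15.1 kcal/mol; the middle four fifths reach from +14.2 kcal/mol to +15.9 kcal/mol; the step told here lies inside that range. With only the electronic barrier of a further step in hand: add 15.1 kcal/mol, keep 0.9 kcal/mol as margin; at least four of five counted steps lay inside. Applied here the rule yields 42.2 kcal/mol, the calculation 41.4 kcal/mol; that leaves 0.8 kcal/mol, which is inside the margin.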